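In `O=[S:8]1(=O)[CH2:2][CH:5]=[C:1](C2CC2)[C@@H:6]1c1ccccc1>>O=[S:8]=O.c1ccc(/[CH:6]=[C:1](/C2CC2)[CH:5]=[CH2:2])cc1`, a phenyl group sits on C6, a cyclopropyl group sits on the adjacent C1, and C2 is a methylene carbon. As drawn, from left to right, this step is a cheletropic loss of sulfur dioxide from a 3-sulfolene to a diene. The reactant `O=[S:8]1(=O)[CH2:2][CH:5]=[C:1](C2CC2)[C@@H:6]1c1ccccc1` is a five-membered ring of S8, C2, C5, C1 and C6, with a carbon-carbon double bond between C5 and C1. S8 carries two doubly bonded oxygen atoms and is attached to the two ring carbons C2 and C6. C6 also carries one hydrogen atom and is a stereocentre, drawn with a defined configuration. The product side has two molecules: sulfur dioxide `O=[S:8]=O`, made of S8 and its two oxygen atoms, and the open-chain diene `[CH2:2]=[CH:5]/[C:1](=[CH:6]\c1ccccc1)C1CC1`. The bond C2-S8 breaks and the bond C6-S8 breaks, which takes the sulfur atom out of the ring and leaves an open chain of four carbon atoms. No new bond joins two atoms that were apart in the reactant. Within the chain, C2-C5 rises to a double bond, C1-C6 rises to a double bond, and C5-C1 drops to a single bond. C2 becomes the methylene end of the diene. The stereocentre at C6 is gone: C6 is now a doubly bonded carbon bearing the phenyl group, and the C1-C6 double bond is drawn with the phenyl and cyclopropyl groups trans to each other. The two reaction energies told here are taken between the separate, relaxed molecules of the two sides, as the product side's energy less the reactant side's; in this class one molecule becomes two; everything here is at B3LYP-D3(BJ)/def2-SVP in the gas phase, the geometries and harmonic frequencies too. The correction of this step is -3.4 kcal/mol: its reaction energy is 11.0 kcal/mol in electronic energy and 7.6 kcal/mol with zero-point energy. The correction is a change in zero-point energy, the energy that every vibration keeps even at absolute zero: two molecules made from one have fewer vibrations together than the one had. Whatever the class, over 8,144 computed steps in which one molecule becomes two, the largest with 24 non-hydrogen atoms, the middle one of the corrections is -3.8 kcal/mol; four in five stay between -5.0 kcal/mol and -2.4 kcal/mol; a step of an unknown class can go by this: take 3.8 kcal/mol off its electronic reaction energy, give or take 1.4 kcal/mol. Within the class, over 493 counted steps, the correction has its median at -3.5 kcal/mol; -3.8 kcal/mol to -3.2 kcal/mol holds four of five; this step lies inside that range. The reaction energy with zero-point energy of a further step of this class is estimated by its electronic reaction energy less 3.5 kcal/mol, the margin being 0.3 kcal/mol, that range's farthest reach from its median; the margins told here describe the correction's spread, not the reaction energy's accuracy. For this step the count of molecules alone leads to 7.2 kcal/mol, the calculation to 7.6 kcal/mol: a gap of 0.4 kcal/mol, inside the count's margin of 1.4 kcal/mol. The class's rule yields 11.0 kcal/mol less 3.5 kcal/mol, that is 7.5 kcal/mol, and leaves 0.1 kcal/mol to the computed 7.6 kcal/mol: inside the class's margin of 0.3 kcal/mol; the nearer estimate is the class's. This step's electronic reaction energy is better taken from ωB97M-V/def2-TZVP, which on the same geometries gives +19.2 kcal/mol.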